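Which bonds have to be made and broken when `COc1ccccc1[C:9]1=[CH:5][CH2:3][S:6](=O)(=O)[CH2:7]1>>COc1ccccc1[C:9]([CH:5]=[CH2:3])=[CH2:7].O=[S:6]=O` runs from left to right?

The step drawn here, read from left to right, is a cheletropic loss of sulfur dioxide from a 3-sulfolene to a diene.

Start with the two bonds that have to be broken. C3-S6 breaks, and C7-S6 breaks. These are the two bonds that tie the sulfur to carbon, and S6 has no link to carbon on the right-hand side. Between atoms that stand unbonded in the reactant, no new bond forms. The other three changes lie along the carbon chain C3, C5, C9, C7, whose connections stay as they are; what alters there is the order of the bonds. C3-C5 rises to a double bond. C9-C7 rises to a double bond. C5-C9 drops to a single bond.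

Now take a patient look at what each of these atoms carries in the reactant. The ring has five members: C9, C5, C3, S6 and C7, joined in that order, with C7 bonded back to C9. C5-C9 is the one double bond of that ring as drawn. S6 bears two oxygens, each doubly bonded, and it keeps them both. C3 and C7 each carry two hydrogens, and C5 carries one. C9 carries no hydrogen; it bears an aryl group, a benzene ring with a methoxy group on the ring carbon next to the one bonded to C9. Neither the benzene ring nor the methoxy group has a bond among those that change.

What is new on the right is an open chain with two carbon-carbon double bonds, C3-C5 and C9-C7, in the diene `[CH2:3]=[CH:5][C:9](=[CH2:7])c1ccccc1OC`, where C3 and C7 are methylene ends, while S6 and its two oxygens stand alone as sulfur dioxide, `O=S=O`.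

B3LYP-D3(BJ)/def2-SVP for energies, geometries and harmonic frequencies alike, an ideal gas at 298.15 K and 1 atm; in this class one molecule passes through the saddle point, and barriers count from the reactant at its lowest located minimum. A Gibbs free energy of activation adds to the electronic barrier the changes in zero-point energy, thermal enthalpy and, times minus the temperature, entropy. A correction of -2.3 kcal/mol leads from 19.7 kcal/mol in electronic energy to 17.4 kcal/mol in free energy. One molecule keeps its translation and nearly all its rotation: the entropy term alone comes to -0.7 kcal/mol. In the 488 reactions counted for this class the median correction is -2.6 kcal/mol, four in five from -3.3 kcal/mol to -1.8 kcal/mol; here it lies inside that range. What to try on a further reaction of the class: take off 2.6 kcal/mol, allow a margin of 0.8 kcal/mol; at least four cases in five stayed inside that. What the median correction gives here, 17.1 kcal/mol, misses the computed 17.4 kcal/mol by 0.3 kcal/mol: inside the margin.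

How often such an estimate holds was counted on some computed cases of the class; for further cases it may hold less often.

On the same geometries the more reliable ωB97M-V/def2-TZVP gives this step an electronic barrier of 35.0 kcal/mol.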